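`CC(C)(C)[C@@H:9]([F:8])[CH2:3][SiH3:2]>>CC(C)(C)[CH:9]=[CH2:3].[F:8][SiH3:2]`

`c1ccc([C@H:9]([F:8])[CH2:3][SiH3:2])nc1>>[F:8][SiH3:2].c1ccc([CH:9]=[CH2:3])nc1`

As drawn, from left to right, either reaction is a four-centre beta-elimination of a 2-substituted ethylsilane.

The two structures differ at one spot: the group on C9 is tert-butyl in the tert-butyl member and 2-pyridyl in the 2-pyridyl member. Everything else in the starting molecules is the same. Each has a two-carbon chain. C3 is a methylene carbon that holds a silyl group, Si2 with its three hydrogens. Its neighbour C9 holds one hydrogen, the fluorine F8 and the varied group, and C9 is a stereocentre as drawn. In the tert-butyl member, C9 is joined to a quaternary carbon with three methyl groups. In the 2-pyridyl member, C9 is joined to the ring carbon next to the nitrogen, and that nitrogen stands two bonds from C9. This ring has six atoms, one of them nitrogen. Fluorine moves from carbon to silicon across the chain. Si2-F8 forms as a new bond, while Si2-C3 breaks and C9-F8 breaks. C3-C9 rises to a double bond. The varied group sits directly on C9, one of the reacting atoms, and stays attached there. Each reaction gives two molecules: fluorosilane, common to both members, and a terminal alkene with the varied group on C9 and C3 as the methylene end.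

The barriers are given in electronic energy, in the gas phase; no lower barrier is named where the two lie within 1.0 kcal/mol; the two barriers have the same kind of zero: the reactant at its lowest located minimum; the energies at both levels rest on the geometries optimised at B3LYP-D3(BJ)/def2-SVP. At B3LYP-D3(BJ)/def2-SVP, the tert-butyl member has a barrier of 32.2 kcal/mol and the 2-pyridyl member one of 34.8 kcal/mol: the tert-butyl member has the lower barrier, by 2.6 kcal/mol. At B3LYP-D3(BJ)/def2-TZVP one finds a barrier of 27.7 kcal/mol for the tert-butyl member and of 30.0 kcal/mol for the 2-pyridyl member: the two lie 2.3 kcal/mol apart, and the tert-butyl member has the lower barrier. Set against B3LYP-D3(BJ)/def2-SVP, B3LYP-D3(BJ)/def2-TZVP moves the tert-butyl member's barrier by -4.5 kcal/mol and the 2-pyridyl member's by -4.8 kcal/mol; taken as the 2-pyridyl member's barrier less the tert-butyl member's, the gap is +2.6 kcal/mol at B3LYP-D3(BJ)/def2-SVP and +2.3 kcal/mol at B3LYP-D3(BJ)/def2-TZVP, a move of 0.3 kcal/mol. For the 174 pairs counted in this class, which 131 reactions make up, a gap moves by 0.5 kcal/mol in the median where a barrier moves by 3.1 kcal/mol (sizes alone), and by 0.9 kcal/mol or less in eight pairs of ten; the order that is called at B3LYP-D3(BJ)/def2-SVP, in 141 pairs, stands at B3LYP-D3(BJ)/def2-TZVP in 123, is turned round in none and is too close to call in 18; the count takes in this pair too. If a further pair of this class is in question, the gap at B3LYP-D3(BJ)/def2-TZVP is estimated as the gap at B3LYP-D3(BJ)/def2-SVP, plus or minus 0.9 kcal/mol in eight cases of ten; a single barrier is another matter: its median move, 3.1 kcal/mol, is at least twice the gap's, 0.5 kcal/mol; what is counted is what the change of level does to a pair's gap, not the error of either level. For this pair the gap's move is 0.3 kcal/mol: within the 0.9 kcal/mol that covers eight cases of ten; the order of the two holds, with the tert-butyl member the lower at B3LYP-D3(BJ)/def2-SVP as at B3LYP-D3(BJ)/def2-TZVP.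

How often such an estimate holds was counted on some computed cases of the class; for further cases it may hold less often.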